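`C/[N+:3]([O-:1])=[CH:2]/c1cccs1.COC(=O)[C:5]#[C:8]C(F)(F)F`

I start with what sits on the reacting atoms. C2 carries a thienyl ring and one hydrogen, and it is double-bonded to N3. N3 carries a methyl group and O1, with the positive charge on N3 and the negative charge on O1. On the other partner, C5 holds the ester group and C8 holds the trifluoromethyl group, with a triple bond between them.

I write the step down: `C/[N+:3]([O-:1])=[CH:2]/c1cccs1.COC(=O)[C:5]#[C:8]C(F)(F)F>>COC(=O)[C:5]1=[C:8](C(F)(F)F)[O:1][N:3](C)[C@H:2]1c1cccs1`. I read off two new bonds. C2-C5 forms. O1-C8 forms. C2-N3 drops to a single bond, and C5-C8 drops to a double bond. The product ring holds C2, N3, O1, C8 and C5, which makes five atoms.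

The step drawn here, read from left to right, is a 1,3-dipolar cycloaddition of a nitrone to an alkyne.

Before any number, I hear out a forecaster who worked blind. The forecaster mistook C2 for the nucleophilic end of the dipole, which in a nitrone is the oxygen. It reasoned that the ester and the trifluoromethyl group would give the alkyne a low-lying empty orbital. The forecaster judged the orbital match of this pairing to be good. It argued that a linear alkyne would have to bend, which should make it more demanding than an alkene. The forecaster thought the thienyl group would add some resistance at C2.

The forecaster reasoned that trading two pi bonds for two sigma bonds would be strongly exothermic. It expected more release than with an alkene, since the alkyne pi bond should be weaker. It expected a small cost from lost conjugation with the thienyl ring.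

Now I turn to the calculation. The climb is my question, and I fix the convention: barriers are counted from the complex of the two partners; unless something else is named they are given in electronic energy, in the gas phase, at ωB97M-V/def2-TZVP//B3LYP-D3(BJ)/def2-SVP. The calculation gives a barrier in electronic energy above the complex of the two partners at ωB97M-V/def2-TZVP//B3LYP-D3(BJ)/def2-SVP in the gas phase that comes to 14.3 kcal/mol. Concerning that climb, the blind forecast of 14.0 kcal/mol for the barrier in electronic energy above the complex of the two partners at ωB97M-V/def2-TZVP//B3LYP-D3(BJ)/def2-SVP in the gas phase came out 0.3 kcal/mol too low, which counts as a hit.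

I keep the geometries and change only the method. On the geometries optimised at B3LYP-D3(BJ)/def2-SVP, the saddle point's and those of the minima on both sides, the barrier in electronic energy above the complex of the two partners in the gas phase comes to 14.2 kcal/mol at B3LYP-D3(BJ)/def2-SVP, 13.7 kcal/mol at B3LYP/6-31G(d), 11.3 kcal/mol at PBE0-D3(BJ)/def2-SVP, 14.7 kcal/mol at ωB97X-D/def2-SVP and 14.3 kcal/mol at ωB97M-V/def2-TZVP.

I compare each method with the one behind the geometries, one at a time. Going from B3LYP-D3(BJ)/def2-SVP to B3LYP/6-31G(d)//B3LYP-D3(BJ)/def2-SVP, in electronic energy in the gas phase, moves the barrier, counted from the complex of the two partners, by 0.5 kcal/mol, which counts as about the same. Next, going from B3LYP-D3(BJ)/def2-SVP to ωB97X-D/def2-SVP//B3LYP-D3(BJ)/def2-SVP, in electronic energy in the gas phase, moves the barrier, counted from the complex of the two partners, by 0.5 kcal/mol, which counts as about the same. Then, going from B3LYP-D3(BJ)/def2-SVP to PBE0-D3(BJ)/def2-SVP//B3LYP-D3(BJ)/def2-SVP, in electronic energy in the gas phase, lowers the barrier, counted from the complex of the two partners, by 2.9 kcal/mol.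

I finish where the step leads.

The step gives a reaction energy in electronic energy between the minima at the two ends of the path at B3LYP-D3(BJ)/def2-SVP in the gas phase that comes to -36.3 kcal/mol.

It also gives a reaction energy in electronic energy between the minima at the two ends of the path at ωB97M-V/def2-TZVP//B3LYP-D3(BJ)/def2-SVP in the gas phase that comes to -41.6 kcal/mol.

The blind forecast of -42.0 kcal/mol for the reaction energy in electronic energy between the minima at the two ends of the path at ωB97M-V/def2-TZVP//B3LYP-D3(BJ)/def2-SVP in the gas phase came out 0.4 kcal/mol too low, which counts as a hit.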